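The step as drawn, `CC(C)(C)[C:5](=[O:8])[N-:2][N+:3]#[C:7]c1ccc(Cl)cc1>>CC(C)(C)[c:5]1[o:8][c:7](-c2ccc(Cl)cc2)[n:3][n:2]1`, has a tert-butyl group on C5 and a para-chlorophenyl group on C7. C5 also holds O8 by a double bond and is joined to N2, which carries the formal negative charge. N3, the neighbour of N2, carries the formal positive charge and a triple bond to C7. In the product, C5, O8, C7, N3 and N2 make up a five-membered ring, and the new bond that closes it is C7-O8. As the structures are drawn, C5-O8 drops to a single bond, N3-C7 drops from a triple to a double bond and N2-C5 gains double-bond character. The step drawn here, read from left to right, is a ring closure of an N-acyl nitrile imine to a 1,3,4-oxadiazole.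

Two questions stand open for this one saddle point. How high does it lie above the open chain, and what is the energy of the whole step? And how far do these numbers differ from level to level when the structures stay as they are? The saddle point and the minima on both sides were optimised at B3LYP-D3(BJ)/def2-SVP, and each of the other levels named here is a single point on those geometries. The level is B3LYP-D3(BJ)/def2-SVP in the gas phase, the energies are given in electronic energy and a barrier is counted from the reactant at its lowest located minimum, unless something else is named.

On the geometry's own level, the climb from the open chain to the saddle point comes out as a 6.2 kcal/mol barrier above the reactant at its lowest located minimum, in electronic energy at B3LYP-D3(BJ)/def2-SVP in the gas phase. The ring closure as a whole has a reaction energy of -33.1 kcal/mol between the reactant and the product, each at its lowest located minimum, in electronic energy at B3LYP-D3(BJ)/def2-SVP in the gas phase.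

The opening single point changes the basis set alone. It yields a 4.2 kcal/mol barrier above the reactant at its lowest located minimum, in electronic energy at B3LYP-D3(BJ)/6-31G(d)//B3LYP-D3(BJ)/def2-SVP in the gas phase. For the whole step it gives a reaction energy of -37.0 kcal/mol between the reactant and the product, each at its lowest located minimum, in electronic energy at B3LYP-D3(BJ)/6-31G(d)//B3LYP-D3(BJ)/def2-SVP in the gas phase. With B3LYP-D3(BJ)/def2-SVP as the reference, B3LYP-D3(BJ)/6-31G(d)//B3LYP-D3(BJ)/def2-SVP gives a barrier, counted from the reactant at its lowest located minimum, that is 2.0 kcal/mol lower, in electronic energy in the gas phase.

Now a different functional is taken, on the basis set of the optimisation. The saddle point then stands at a 6.7 kcal/mol barrier above the reactant at its lowest located minimum, in electronic energy at PBE0-D3(BJ)/def2-SVP//B3LYP-D3(BJ)/def2-SVP in the gas phase. The ring closure has a reaction energy of -37.6 kcal/mol between the reactant and the product, each at its lowest located minimum, in electronic energy at PBE0-D3(BJ)/def2-SVP//B3LYP-D3(BJ)/def2-SVP in the gas phase. With B3LYP-D3(BJ)/def2-SVP as the reference, PBE0-D3(BJ)/def2-SVP//B3LYP-D3(BJ)/def2-SVP moves the barrier, counted from the reactant at its lowest located minimum, by no more than 0.5 kcal/mol, in electronic energy in the gas phase: the two values count as about the same.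

A third functional comes with three basis sets, which can be read one after another. On the basis set of the optimisation, the calculation arrives at a 6.8 kcal/mol barrier above the reactant at its lowest located minimum, in electronic energy at ωB97X-D/def2-SVP//B3LYP-D3(BJ)/def2-SVP in the gas phase. Beside it stands a reaction energy of -39.7 kcal/mol between the reactant and the product, each at its lowest located minimum, in electronic energy at ωB97X-D/def2-SVP//B3LYP-D3(BJ)/def2-SVP in the gas phase. With B3LYP-D3(BJ)/def2-SVP as the reference, ωB97X-D/def2-SVP//B3LYP-D3(BJ)/def2-SVP moves the barrier, counted from the reactant at its lowest located minimum, by no more than 0.6 kcal/mol, in electronic energy in the gas phase: the two values count as about the same.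

The second basis set of this series brings a 6.2 kcal/mol barrier above the reactant at its lowest located minimum, in electronic energy at ωB97X-D/6-311+G(d,p)//B3LYP-D3(BJ)/def2-SVP in the gas phase. With it comes a reaction energy of -39.2 kcal/mol between the reactant and the product, each at its lowest located minimum, in electronic energy at ωB97X-D/6-311+G(d,p)//B3LYP-D3(BJ)/def2-SVP in the gas phase. From B3LYP-D3(BJ)/def2-SVP to ωB97X-D/6-311+G(d,p)//B3LYP-D3(BJ)/def2-SVP the barrier, counted from the reactant at its lowest located minimum, moves by 0.0 kcal/mol: the two values count as about the same; both barriers are in electronic energy in the gas phase.

The third basis set of the series brings a 6.7 kcal/mol barrier above the reactant at its lowest located minimum, in electronic energy at ωB97X-D/def2-TZVP//B3LYP-D3(BJ)/def2-SVP in the gas phase. The whole step there has a reaction energy of -39.5 kcal/mol between the reactant and the product, each at its lowest located minimum, in electronic energy at ωB97X-D/def2-TZVP//B3LYP-D3(BJ)/def2-SVP in the gas phase. With B3LYP-D3(BJ)/def2-SVP as the reference, ωB97X-D/def2-TZVP//B3LYP-D3(BJ)/def2-SVP moves the barrier, counted from the reactant at its lowest located minimum, by no more than 0.5 kcal/mol, in electronic energy in the gas phase: the two values count as about the same.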